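Note to self, the reaction as drawn: `C1CC1[N+:3](=[CH2:2])[O-:4].COC(=O)[C:9]#[N:6]>>COC(=O)[C:9]1=[N:6][CH2:2][N:3](C2CC2)[O:4]1`.

Groups at the reacting atoms, straight off the drawing. N3 bears a cyclopropyl group and is also joined to C2 and O4. C2 is a bare methylene end, with two hydrogens and no substituent. O4 is a terminal oxygen attached to N3 alone; it carries the formal negative charge, and N3 carries the formal positive one. On the other partner, C9 bears a methyl ester group, attached through the carbonyl carbon, so the carbonyl stands directly next to a reacting atom. N6 is the terminal nitrogen of the cyano group and bears no substituent.

The step drawn here, read from left to right, is a 1,3-dipolar cycloaddition of a nitrone to a nitrile.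

Now the account of the step, atom by atom. The left partner is the nitrone, and its reacting unit is the chain C2, N3, O4, with a double bond C2-N3 and a single bond N3-O4. The right partner is the nitrile, and its reacting unit is the triple bond C9-N6. Two bonds form. C2-N6 is a new bond from the methylene carbon to the nitrile nitrogen. O4-C9 is a new bond from the oxygen to the nitrile carbon. So each end of the nitrone chain ends up on one end of the cyano group, and a ring closes. No bond breaks outright. C2-N3 drops to a single bond. N6-C9 goes from a triple bond to a double bond as drawn. N3-O4 is drawn single on both sides.

The product has a ring running C9, N6, C2, N3, O4 and back to C9, and the formal charges of the nitrone are gone. The cyclopropyl group is still on N3, now a neutral nitrogen. The ester group is still on C9, which also carries O4 and the double bond to N6. C2 is now a methylene link between N3 and N6.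

At the saddle point, the reacting atoms form a ring of five atoms.

Energies are electronic, at B3LYP-D3(BJ)/def2-SVP in the gas phase, counted from the complex of the two partners; how far a bond has come means the share made of its change in Wiberg bond order between the path's two ends. This step's barrier is 17.6 kcal/mol and its reaction energy -14.4 kcal/mol. At the saddle point C2-N6 measures 1.95 Å (bond order 0.46) and O4-C9 measures 1.90 Å (bond order 0.42). 41%: so far, on the mean, the two forming bonds have come at the saddle point; over 57 steps of the class, computed alike, the median is 40%, and the middle eight tenths run from 36% to 42%: this step lies at the upper edge of that span, within a point of its end. Cut in two at their median reaction energy, -16.6 kcal/mol, these steps part so: the more downhill half has its saddle points at a median of 39%, the other half at 41%: in this class the bonds have come less far at the saddle points of the more downhill steps; this step is of the less downhill half. Beside two other classes computed alike, from the most downhill on, each with its median reaction energy and the median of how far the bonds have come at its saddle points: 229 steps of the kind a 1,3-dipolar cycloaddition of a nitrone to an alkyne: -43.2 kcal/mol, 31%; this step's own class, 57 steps: -16.6 kcal/mol, 40%; 93 steps of the kind an uncatalysed transfer of two hydrogens from an alcohol to a carbonyl group: +5.8 kcal/mol, 51%. Eight of ten or more of the steps of this step's class keep within 4 points of its median; allow for as much on a next step of the class; less far the more downhill that next step is.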